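A: On `C[C@@:3]12[N:6]=[N:9][C@@H:11]([N:4]=[N:2]1)[C:1](CO)=[C:5]2C`, bridgehead C3 carries a methyl group and bridgehead C11 a hydrogen. C5, next to C3, bears a second methyl group, and C1, next to C11, bears the hydroxymethyl group. Two azo bridges join the bridgeheads: N6-N9 and N2-N4.

B: What does the step do to that frame?

A: It runs `C[C@@:3]12[N:6]=[N:9][C@@H:11]([N:4]=[N:2]1)[C:1](CO)=[C:5]2C>>C[c:3]1[n:6][n:9][cH:11][c:1](CO)[c:5]1C.[N:4]#[N:2]`. C3-N2 and N4-C11 break, and N2 and N4 leave as `N#N`. The ring of `Cc1nncc(CO)c1C` holds six atoms.

The step drawn here, read from left to right, is a retro-Diels-Alder loss of dinitrogen from the bicyclic adduct of an azine and an alkyne.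

B: How hard should that be, judging from the structures?

A: The forecaster reasoned that the two bridgehead bonds to the departing nitrogens were weak. It argued that both bonds would lengthen together in one concerted motion. It expected a low barrier because the driving force would be enormous.

B: And the energy of the whole step?

A: The forecaster expected a strongly downhill step. It reasoned that the new ring, the release of the bicyclic framework and the nitrogen triple bond would repay the two lost carbon-nitrogen bonds.

B: What do the energies refer to?

A: Unless something else is named, an energy here is an electronic energy at ωB97M-V/def2-TZVP on geometries from B3LYP-D3(BJ)/def2-SVP in the gas phase and a barrier is counted from the reactant at its lowest located minimum.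

B: How high is the climb, then?

A: The calculation finds a barrier that comes to 3.5 kcal/mol above the reactant at its lowest located minimum, in electronic energy at ωB97M-V/def2-TZVP//B3LYP-D3(BJ)/def2-SVP in the gas phase. The blind forecast of 14.0 kcal/mol for the barrier in electronic energy above the reactant at its lowest located minimum at ωB97M-V/def2-TZVP//B3LYP-D3(BJ)/def2-SVP in the gas phase was 10.5 kcal/mol too high.

B: And beyond the bare electronic energy?

A: Zero-point energy is the vibrational energy that a molecule keeps even in its lowest vibrational state. With that term the saddle point stands at a barrier that comes to 2.6 kcal/mol above the reactant at its lowest located minimum, in electronic energy with zero-point energy at ωB97M-V/def2-TZVP//B3LYP-D3(BJ)/def2-SVP in the gas phase.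

B: Enthalpy?

A: Enthalpy brings a barrier that comes to 2.6 kcal/mol above the reactant at its lowest located minimum, in enthalpy at ωB97M-V/def2-TZVP//B3LYP-D3(BJ)/def2-SVP in the gas phase. Free energy offers a barrier that comes to 2.6 kcal/mol above the reactant at its lowest located minimum, in free energy (harmonic, 1 atm) at ωB97M-V/def2-TZVP//B3LYP-D3(BJ)/def2-SVP in the gas phase. The treatment of low modes enters with a barrier that comes to 2.6 kcal/mol above the reactant at its lowest located minimum, in free energy (low modes after Grimme, 1 atm) at ωB97M-V/def2-TZVP//B3LYP-D3(BJ)/def2-SVP in the gas phase. The standard state enters with a barrier that comes to 2.6 kcal/mol above the reactant at its lowest located minimum, in free energy (harmonic, 1 M) at ωB97M-V/def2-TZVP//B3LYP-D3(BJ)/def2-SVP in the gas phase. Both changes at once give a barrier that comes to 2.6 kcal/mol above the reactant at its lowest located minimum, in free energy (low modes after Grimme, 1 M) at ωB97M-V/def2-TZVP//B3LYP-D3(BJ)/def2-SVP in the gas phase.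

B: And at the level of the geometries?

A: Going from electronic energy to free energy (harmonic, 1 atm) at B3LYP-D3(BJ)/def2-SVP in the gas phase moves the barrier, counted from the reactant at its lowest located minimum, by 0.9 kcal/mol: the two values count as about the same.

B: Now keep the structures and vary the method.

A: With the saddle point and the minima on both sides kept as optimised at B3LYP-D3(BJ)/def2-SVP, the barrier in electronic energy above the reactant at its lowest located minimum in the gas phase comes to 2.0 kcal/mol at B3LYP-D3(BJ)/def2-SVP, 2.0 kcal/mol at B3LYP/6-31G(d), 2.8 kcal/mol at M06-2X/6-31G(d), 3.5 kcal/mol at ωB97X-D/def2-SVP and 3.5 kcal/mol at ωB97M-V/def2-TZVP.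

B: Each against the level of the geometries?

A: In electronic energy in the gas phase, the change from B3LYP-D3(BJ)/def2-SVP to B3LYP/6-31G(d)//B3LYP-D3(BJ)/def2-SVP moves the barrier, counted from the reactant at its lowest located minimum, by 0.0 kcal/mol: the two values count as about the same. In electronic energy in the gas phase, the change from B3LYP-D3(BJ)/def2-SVP to M06-2X/6-31G(d)//B3LYP-D3(BJ)/def2-SVP moves the barrier, counted from the reactant at its lowest located minimum, by 0.8 kcal/mol: the two values count as about the same. In electronic energy in the gas phase, the change from B3LYP-D3(BJ)/def2-SVP to ωB97X-D/def2-SVP//B3LYP-D3(BJ)/def2-SVP raises the barrier, counted from the reactant at its lowest located minimum, by 1.5 kcal/mol.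

B: Where does the step lead?

A: The path carries a -63.9 kcal/mol reaction energy between the minima at the two ends of the path, in electronic energy at ωB97M-V/def2-TZVP//B3LYP-D3(BJ)/def2-SVP in the gas phase. The geometry level reports a -62.1 kcal/mol reaction energy between the minima at the two ends of the path, in electronic energy at B3LYP-D3(BJ)/def2-SVP in the gas phase. The two sides show a -60.3 kcal/mol reaction energy between the separate, relaxed molecules of the two sides, in electronic energy at ωB97M-V/def2-TZVP//B3LYP-D3(BJ)/def2-SVP in the gas phase. The blind forecast of -72.0 kcal/mol for the reaction energy in electronic energy between the separate, relaxed molecules of the two sides at ωB97M-V/def2-TZVP//B3LYP-D3(BJ)/def2-SVP in the gas phase was 11.7 kcal/mol too low.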